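At the reactant end of the path stand two molecules, and a discussion of this case can start from what their drawings show. The first is `[O-:4][N+:1]#[C:3]c1cccc(F)c1`. It is a benzene ring with a fluorine atom on one carbon and, meta to that carbon, a chain of three atoms attached through C3. The chain runs from C3 to N1 to O4, with a formal positive charge on N1 and a formal negative charge on O4. The second molecule is `C[C:2]#[C:8]SC`. Its triple bond joins C8, which carries the methylthio group, to C2, which carries the methyl group. Drawn with labels on the reacting atoms, the step is `Fc1cccc([C:3]#[N+:1][O-:4])c1.CS[C:8]#[C:2]C>>CS[c:8]1[o:4][n:1][c:3](-c2cccc(F)c2)[c:2]1C`.

As drawn, from left to right, this step is a 1,3-dipolar cycloaddition of a nitrile oxide to an alkyne.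

Setting the two sides against each other, two new bonds form: C3-C2 and O4-C8. The two ends of the three-atom chain thus become joined to the two ends of the triple bond, so a ring of five atoms closes, made up of C3, N1, O4, C8 and C2. In the drawn product the methylthio group stands on C8, next to O4. The methyl group stands on C2, next to C3, and C3 still carries the fluorinated benzene ring. The drawing leaves open how high the path climbs, where its summit lies, and how the two new bonds share the path between them.

For what comes next, a convention is needed. Unless the sentence names something else, read every energy as electronic energy at B3LYP-D3(BJ)/def2-SVP in the gas phase and every barrier as measured from the complex of the two partners. Bond orders are Wiberg bond orders in the IAO basis.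

The pairs of atoms to watch are C3 with C2 and O4 with C8. In the calculation, the point at 1% of the stretch of the path in which the bonds change has an electronic energy at B3LYP-D3(BJ)/def2-SVP in the gas phase of 16.4 kcal/mol above the complex of the two partners, with 2.49 Å for C3-C2 (bond order 0.07), 2.71 Å for O4-C8 (0.05).

Where does the transition state lie? The transition state lies at 20% of the stretch of the path in which the bonds change. The calculation assigns this saddle point a barrier that comes to 21.0 kcal/mol above the complex of the two partners, in electronic energy at B3LYP-D3(BJ)/def2-SVP in the gas phase, and beside that stands a barrier that comes to 23.6 kcal/mol above the complex of the two partners, in electronic energy at ωB97M-V/def2-TZVP//B3LYP-D3(BJ)/def2-SVP in the gas phase.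

How far have the two forming bonds come at this saddle point? Early or late is judged here by the bond orders: on average the two forming bonds have come 18% of their way at the transition state (early under 40%, late over 60%), which makes it early; the place on the way, in per cent of the stretch, is a second measure.

Do C3-C2 and O4-C8 change together or one after the other? Along the path C3-C2 changes before O4-C8. C3-C2 is half changed at 36% of the stretch of the path in which the bonds change, and O4-C8 is half changed at 63% of that stretch. Along the path the bonds change in one stage.

Back at C3-C2 and O4-C8, the point at 50% of the stretch of the path in which the bonds change has an electronic energy at B3LYP-D3(BJ)/def2-SVP in the gas phase of 1.7 kcal/mol above the complex of the two partners, with 1.69 Å for C3-C2 (bond order 0.86), 2.26 Å for O4-C8 (0.43). From the point at 50% of that stretch the energy has 70.8 kcal/mol yet to fall to the minimum at the product end of the path. The step as drawn has a reaction energy of -69.1 kcal/mol between the minima at the two ends of the path, in electronic energy at B3LYP-D3(BJ)/def2-SVP in the gas phase.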